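Start with what sits on the reacting atoms of the reactant, `C[C@H:8]1[C:1](=O)[CH:2]=[C:9]1c1ccc([N+](=O)[O-])cc1`. C8 carries a methyl group and one hydrogen, and it is a stereocentre as drawn. C9, bonded to C8, carries a para-nitrophenyl group. C1 carries the ketone oxygen as a carbonyl group, and C2 carries one hydrogen. And on the other side of the arrow? There you have `C/[CH:8]=[C:9](\c1ccc([N+](=O)[O-])cc1)[CH:2]=[C:1]=O`. The step drawn here, read from left to right, is an electrocyclic ring opening of a cyclobutenone to a vinylketene.

Now take the two molecules in turn. What is the reactant? A cyclobutenone, with a ring of four carbons. You read its ring as C8, C1, C2, C9 and back to C8, with the ring double bond between C2 and C9. What is the product? A vinylketene: an open chain of those four carbons, read C8, C9, C2, C1, with the methyl group at one end and the ketene oxygen at the other.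

Which bond is gone? C1-C8 breaks. Which bonds are new? No new pair of atoms is joined here; what you see instead is a change in how the bonds are drawn. C1-C2 rises to a double bond, and C1 has two double bonds on the product side, one to C2 and one to its oxygen. C9-C8 rises to a double bond. C2-C9 drops to a single bond. What sits at C8 on the product side? It has three neighbours: C9, the methyl carbon and its hydrogen. The stereocentre is gone, and the drawing gives the C9-C8 double bond a fixed geometry, with the methyl group cis to the para-nitrophenyl group.

The two levels differ in how the energy is computed, not in the structures: the geometries are those of B3LYP-D3(BJ)/def2-SVP; a reaction energy is the difference between the reactant and the product, each at its lowest located minimum; all energies are electronic energies in the gas phase. For this step the calculation gives a reaction energy of -0.5 kcal/mol at B3LYP-D3(BJ)/def2-SVP and of -2.7 kcal/mol at B3LYP-D3(BJ)/def2-TZVP: a shift of -2.2 kcal/mol. Over 919 counted steps of this class, the same change of level shifts the reaction energy by -1.8 kcal/mol in the median, by -2.9 kcal/mol to -0.7 kcal/mol in eight of ten; this step, one of those counted, lies inside that span. For a further step in this class, the class's rule gives that step's reaction energy at B3LYP-D3(BJ)/def2-TZVP as the one at B3LYP-D3(BJ)/def2-SVP less 1.8 kcal/mol, give or take 1.1 kcal/mol, as far as that span reaches from the median; the margin is on the shift between the two levels alone, not on how accurate either level is. For this step the rule yields -0.5 kcal/mol less 1.8 kcal/mol, that is -2.3 kcal/mol, where B3LYP-D3(BJ)/def2-TZVP gives -2.7 kcal/mol, a gap of 0.4 kcal/mol, inside the margin.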